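`CC(C)(C)[C:8](/[CH:6]=[N:5]/C)=[C:2](\C)[CH3:7]>>CC(C)(C)/[C:8](=[CH:6]/[NH:5]C)[C:2](C)=[CH2:7]`

`C/[N:5]=[CH:6]/[C:8](C1CCC1)=[C:2](/C)[CH3:7]>>C[NH:5]/[CH:6]=[C:8](/C1CCC1)[C:2](C)=[CH2:7]`

As drawn, from left to right, either reaction is a [1,5] sigmatropic shift of hydrogen from a methyl group, cis to the imine carbon and facing the lone pair of nitrogen, to the nitrogen of a 1-azadiene, giving a dienamine.

What stays the same in both reactions is the reacting chain of five heavy atoms, N5, C6, C8, C2 and C7, with the hydrogen H7 on C7 at one end. Each reactant is an imine: N5 carries a methyl group and is double-bonded to C6, which bears one hydrogen and is joined to C8. C8 is double-bonded to C2, and C2 carries two methyl groups, one of which is C7. In the same step, in both reactions, the H7-N5 bond forms and the H7-C7 bond breaks. C7-C2 rises to a double bond, C2-C8 drops to a single bond, C8-C6 rises to a double bond, and C6-N5 drops to a single bond. The one group that is changed sits on C8: the tert-butyl member has a tert-butyl group there, the cyclobutyl member a cyclobutyl group. A tert-butyl group is a carbon bearing three methyl groups. A cyclobutyl group is a ring of four carbon atoms, attached through one of them. C8 is the middle atom of the chain, two bonds from N5 and two bonds from C7. Each product is a dienamine: N5 carries the former H7, its methyl group and a single bond to C6, C6 is double-bonded to C8, and C2 carries the remaining methyl group and is double-bonded to the methylene carbon C7.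

All barriers here are electronic energies in the gas phase; either member's barrier starts from the reactant at its lowest located minimum; a gap is called only where it is larger than 1.0 kcal/mol; no structure is optimised anew for either level: the geometries are those of B3LYP-D3(BJ)/def2-SVP. At B3LYP-D3(BJ)/def2-SVP one finds a barrier of 22.0 kcal/mol for the tert-butyl member and of 23.8 kcal/mol for the cyclobutyl member; the gap is 1.8 kcal/mol, and the lower barrier is the tert-butyl member's. The tert-butyl member's barrier stands at 27.4 kcal/mol and the cyclobutyl member's at 27.7 kcal/mol at ωB97M-V/def2-TZVP: the two lie 0.3 kcal/mol apart, too close to call. From B3LYP-D3(BJ)/def2-SVP to ωB97M-V/def2-TZVP the tert-butyl member's barrier moves by +5.4 kcal/mol and the cyclobutyl member's by +3.9 kcal/mol: the gap (the cyclobutyl member's barrier less the tert-butyl member's) goes from +1.8 kcal/mol to +0.3 kcal/mol and so moves by 1.5 kcal/mol. For the 59 pairs counted in this class, which 47 reactions make up, barriers move by 3.9 kcal/mol in the median, gaps by 0.3 kcal/mol, each taken without its sign; in eight of ten pairs the gap moves by 0.8 kcal/mol at most; counted over the 44 pairs whose gap is called at B3LYP-D3(BJ)/def2-SVP: the same order at ωB97M-V/def2-TZVP in 39, the other order in none, too close to call in 5; this pair is among those counted. With a further pair of the class in view, take the gap at B3LYP-D3(BJ)/def2-SVP as the estimate of the gap at ωB97M-V/def2-TZVP, usually to within 0.8 kcal/mol; a single barrier is another matter: its median move, 3.9 kcal/mol, is at least twice the gap's, 0.3 kcal/mol; how true either level is lies outside these numbers. For this pair the gap's move is 1.5 kcal/mol: beyond the 0.8 kcal/mol of eight in ten; and the order that is called at B3LYP-D3(BJ)/def2-SVP cannot be called at ωB97M-V/def2-TZVP.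

How often such an estimate holds was counted on some computed cases of the class; for further cases it may hold less often.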